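Begin at the reactant end of the path, before any bond has started to change, and take the whole step as drawn: `N#CC[C@@H:5]1[CH:6]=[CH:9][CH2:8][N:2]=[N:3]1>>N#CC/[CH:5]=[CH:6]\[CH:9]=[CH2:8].[N:2]#[N:3]`. The step drawn here, read from left to right, is a retro-Diels-Alder loss of dinitrogen from a 3,6-dihydropyridazine to a diene.

What do you have on the left? One molecule, a six-membered ring of four carbons and two nitrogens. Walk round it with me. Start at C5, step to C6, then to C9, then to C8, then to N2, then to N3, and N3 is bonded back to C5. Two double bonds are drawn in that ring: C6-C9 between two carbons, and N2-N3 between the two nitrogens.

What sits on the reacting atoms? C5 carries one hydrogen and a methylene that bears a cyano group, and as drawn it is a stereocentre. C8 is a ring methylene with two hydrogens and no substituent. So the two carbons bonded to nitrogen differ: one bears the cyanomethyl chain, the other bears nothing beyond its hydrogens. C6 and C9, next to them, each carry one hydrogen and no other group. N2 and N3 carry no groups at all. The cyano group stands two carbons away from C5, and its own bonds are drawn the same on both sides of the arrow.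

And on the right? Two molecules. One is dinitrogen. The other is an open-chain diene whose four carbons run C5, C6, C9, C8, with the cyanomethyl chain on C5 and a methylene end at C8.

Which bonds have to change to get from left to right? Two bonds break: C5-N3 and C8-N2. These are the only links between the nitrogen pair and the carbons, so the two nitrogens leave as one molecule. No bond forms between atoms that start apart. All the rest is a change of order. C5-C6 rises to a double bond. C9-C8 rises to a double bond. C6-C9 drops to a single bond. N2-N3 rises to a triple bond. That makes six bonds in all that change in this one step, and the double bond of the ring ends up as the middle link of the diene, a single bond between two double bonds.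

Energies are electronic, at B3LYP-D3(BJ)/def2-SVP in the gas phase, counted from the minimum at the reactant end of the path; how far a bond has come means the share made of its change in Wiberg bond order between the path's two ends. The step has a barrier of 12.8 kcal/mol and a reaction energy of -32.0 kcal/mol. The saddle point in numbers: C5-N3 1.86 Å (bond order 0.55) and C8-N2 1.85 Å (bond order 0.57). On the mean the two breaking bonds have come 42% of their way at the saddle point; the 274 steps of its class computed alike show a median of 38%, eight of ten between 35% and 41%: this step lies at the upper edge of that span. Of these steps the half with a reaction energy of -31.5 kcal/mol or under has its saddle points at a median of 38%, the other half at 39%: in this class the two halves do not part clearly; this step is of the more downhill half. Three classes computed alike, in the order of their median reaction energies, each with that median and with the median of how far the bonds have come at its saddle points: this step's class, 274 steps: -31.5 kcal/mol, 38%; a 1,3-dipolar cycloaddition of an azimine to an alkene, 45 steps: -26.9 kcal/mol, 39%; a Diels-Alder reaction of an azine with an alkene, 210 steps: -7.0 kcal/mol, 42%. At the more reliable ωB97M-V/def2-TZVP the median reaction energy for the Diels-Alder reaction of an azine with an alkene would be about -13 kcal/mol in place of -7.0 kcal/mol.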